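`C[Si](C)(C)Oc1cccc(-[c:3]2[n:1][s:5][c:2](=O)[o:6]2)c1`

What can I read off this reaction from its structures, and what should I allow for in its barrier from one kind of calculation to another?

Begin with the groups on the reacting atoms: C3 carries a benzene ring, and C2 carries an unlabelled carbonyl oxygen, in the reaction as drawn: `C[Si](C)(C)Oc1cccc(-[c:3]2[n:1][s:5][c:2](=O)[o:6]2)c1>>C[Si](C)(C)Oc1cccc([C:3]#[N+:1][S-:5])c1.O=[C:2]=[O:6]`. As drawn, from left to right, this step is a loss of carbon dioxide from a 1,3,4-oxathiazol-2-one to a nitrile sulfide.

Now take the reactant part by part, starting at the substituent. The benzene ring has a second group, meta to the carbon that joins it to C3. That group is a trimethylsilyloxy group: an oxygen on the benzene ring, linked to a silicon that bears three methyl groups. N1, S5 and O6 bear no substituent, and each has only its two ring neighbours.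

The heterocycle of the reactant is a five-membered ring. Going round it, C3 is joined to N1, N1 to S5, S5 to C2, C2 to O6, and O6 back to C3. C3 therefore stands between N1 and O6, and C2 stands between S5 and O6.

Two ring bonds break: C3-O6 and S5-C2. These two cuts release C2 as a unit with O6 and the carbonyl oxygen, and that unit is carbon dioxide, in which C2-O6 rises to a double bond. The other product is new in its chain: C3 is drawn with a triple bond to N1, N1 bears a positive formal charge, and S5 is a terminal sulfur with a negative formal charge. C3 still carries the benzene ring, and no bond of that ring or of the trimethylsilyloxy group changes.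

The geometries come from B3LYP-D3(BJ)/def2-SVP; the barriers, electronic energies in the gas phase, count from the reactant at its lowest located minimum. -0.6 kcal/mol: by so much this step's barrier moves from B3LYP/def2-SVP, 33.2 kcal/mol, to B3LYP-D3(BJ)/def2-SVP, 32.6 kcal/mol. Among the 170 steps of its class computed alike the median move is -0.2 kcal/mol; between -0.4 kcal/mol and -0.1 kcal/mol lie eight of ten: this step lies under the lower end of that span. Between B3LYP/def2-SVP and B3LYP-D3(BJ)/def2-SVP the class's median move is small, -0.2 kcal/mol: on a next step of this class computed alike it is the allowance that counts: 0.2 kcal/mol around the barrier at B3LYP/def2-SVP with the median added, as in eight of ten or more of these steps. For this step the sum is 33.0 kcal/mol and the barrier at B3LYP-D3(BJ)/def2-SVP 32.6 kcal/mol: 0.4 kcal/mol apart, outside the allowance; taken as it is, the barrier at B3LYP/def2-SVP misses that at B3LYP-D3(BJ)/def2-SVP by 0.6 kcal/mol; this step is one of the 170 steps counted.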